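`C[Si](C)(C)[C@H:9]1[CH:3]=[CH:5][O:7]1>>C[Si](C)(C)/[CH:9]=[CH:3]\[CH:5]=[O:7]`

`N#Cc1cccc([C@@H:9]2[CH:3]=[CH:5][O:7]2)c1>>N#Cc1cccc(/[CH:9]=[CH:3]\[CH:5]=[O:7])c1`

The two reactions shown share their class: either one, taken from left to right as drawn, is a four-electron ring opening of a 2H-oxete.

The single change between the two structures is the group on C9: a trimethylsilyl group in the trimethylsilyl member, a 3-cyanophenyl group in the 3-cyanophenyl member. On the left-hand side, each member is a four-membered ring of C9, C3, C5 and O7, with a double bond between C3 and C5 and with O7 bonded to both C5 and C9. C9 is the saturated ring carbon, holding its group and one hydrogen, and it is drawn as a stereocentre. On the right-hand side, each member is an open chain running from C9 through C3 and C5 to O7, ending in an aldehyde. The same bonds change in both members. O7-C9 breaks, and the ring is gone. C3-C9 rises to a double bond, O7-C5 rises to a double bond, and C5-C3 drops to a single bond. No new pair of atoms is joined. The changed group stands directly on C9 on both sides: at one end of the breaking bond on the left, at one end of a new double bond on the right. In the trimethylsilyl member, silicon is the atom attached to C9. In the 3-cyanophenyl member, a ring carbon is attached there, and the cyano group stands further off, meta to that carbon.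

Gas phase and electronic energy are common to the four reaction energies; a reaction energy is, for both members, the difference between the reactant and the product, each at its lowest located minimum, left-hand side subtracted from right-hand side; lower means further towards the negative; at 1.0 kcal/mol or less apart, two reaction energies are too close to call; at neither level is a structure relaxed again: reactants and products stand as optimised at B3LYP-D3(BJ)/def2-SVP.

At M06-2X/def2-TZVP, -24.8 kcal/mol is computed as the reaction energy of the trimethylsilyl member, -21.9 kcal/mol as that of the 3-cyanophenyl member; the difference comes to 2.9 kcal/mol, and the lower value belongs to the trimethylsilyl member.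

The trimethylsilyl member's reaction energy at ωB97M-V/def2-TZVP amounts to -25.4 kcal/mol, the 3-cyanophenyl member's to -22.1 kcal/mol; the two differ by 3.3 kcal/mol, with the trimethylsilyl member the lower.

The 3-cyanophenyl member's reaction energy less the trimethylsilyl member's equals the energy of an exchange on paper, in which the 3-cyanophenyl member's reaction runs forwards and the trimethylsilyl member's backwards.

Putting ωB97M-V/def2-TZVP in place of M06-2X/def2-TZVP shifts the trimethylsilyl member's reaction energy by -0.6 kcal/mol and the 3-cyanophenyl member's by -0.2 kcal/mol; that takes the difference from +2.9 kcal/mol to +3.3 kcal/mol: a change of 0.4 kcal/mol.

For 368 pairs from 264 reactions of the class, a reaction energy shifts by 0.3 kcal/mol in the median, a difference by 0.4 kcal/mol (sizes only); eight in ten differences change by 0.8 kcal/mol at most; ranking is possible at M06-2X/def2-TZVP for 296 pairs: at ωB97M-V/def2-TZVP the ranking comes out the same in 280, opposite in none, too close to call in 16; this pair was itself counted.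

On a further pair from this class, the difference at M06-2X/def2-TZVP serves as the estimate at ωB97M-V/def2-TZVP, to within 0.8 kcal/mol eight times out of ten; of the 296 ranked pairs the ranking survives in 280; here the difference is no steadier than a single reaction energy, whose median shift is 0.3 kcal/mol against 0.4 kcal/mol; agreement between the two settings is counted; the accuracy of either level is a separate matter.

This pair's own difference changes by 0.4 kcal/mol between the two settings, within the rule's 0.8 kcal/mol; and the trimethylsilyl member keeps the lower reaction energy from M06-2X/def2-TZVP to ωB97M-V/def2-TZVP.

How often such an estimate holds was counted on some computed cases of the class; for further cases it may hold less often.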